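`C=C/[CH:8]=[N+:7](/C)[CH2-:5].C[C:9]#[C:3]CC#N`

The question: when one open-chain partner closes a ring onto five alkynes that differ in the group on C3, how high is each barrier, and which other quantities change from member to member alongside it?

The reaction as drawn for the cyanomethyl member is `C=C/[CH:8]=[N+:7](/C)[CH2-:5].C[C:9]#[C:3]CC#N>>C=C[C@H:8]1[N:7](C)[CH2:5][C:9](C)=[C:3]1CC#N`. In the open-chain partner `C=C/[CH:8]=[N+:7](\[CH2-:5])C`, C8 carries a vinyl group and is double-bonded to N7. N7 carries a methyl group and a formal positive charge, and C5 is a methylene end with a formal negative charge. In the alkyne, C3 and C9 are joined by a triple bond, and C9 carries a methyl group in every member. The group that varies sits directly on C3, and C3 is the atom that meets C8, the carbon with the vinyl group.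

All members share the same bond changes. Two new bonds form, C8-C3 and C5-C9, and the product holds a ring of five atoms: C8, N7, C5, C9 and C3. C8-N7 drops to a single bond, and C3-C9, triple as drawn in the alkyne, is a double bond in the product. At the transition state the reacting atoms form a ring of five atoms in each member.

The five alkynes are the cyanomethyl member `C[C:9]#[C:3]CC#N`, the 2-furyl member `C[C:9]#[C:3]c1ccco1`, the oxazol-2-yl member `C[C:9]#[C:3]c1ncco1`, the 3-furyl member `C[C:9]#[C:3]c1ccoc1` and the difluoromethyl member `C[C:9]#[C:3]C(F)F`. As drawn they fall into two groups. In the cyanomethyl and difluoromethyl members, C3 is bonded to a saturated carbon: a methylene that carries the cyano group in one, and a carbon that carries two fluorine atoms and a hydrogen in the other. In the 2-furyl, oxazol-2-yl and 3-furyl members, C3 is bonded to a carbon of a ring of five atoms. The place of attachment differs within this second group. In the 2-furyl and oxazol-2-yl members that ring carbon is bonded to the ring oxygen, and in the oxazol-2-yl member also to a ring nitrogen. In the 3-furyl member it is bonded to neither. The open-chain partner is the same throughout.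

How high is the climb to the transition state in each member? For the energies that come next, the level is ωB97M-V/def2-TZVP//B3LYP-D3(BJ)/def2-SVP in the gas phase, the energies are given in electronic energy and a barrier is counted from the complex of the two partners, unless something else is named. Across the five alkynes, in rising order of the barrier in electronic energy above the complex of the two partners at ωB97M-V/def2-TZVP//B3LYP-D3(BJ)/def2-SVP in the gas phase: the difluoromethyl member, 5.5 kcal/mol; the 2-furyl member, 7.5 kcal/mol, and the oxazol-2-yl member, 7.5 kcal/mol, and the cyanomethyl member, 7.9 kcal/mol, and the 3-furyl member, 8.0 kcal/mol, about the same. Between them the members cover a range of 2.5 kcal/mol between the lowest and the highest value of the barrier in electronic energy above the complex of the two partners at ωB97M-V/def2-TZVP//B3LYP-D3(BJ)/def2-SVP in the gas phase in the series.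

Does the reaction energy change from member to member along with the barrier? In rising order of the reaction energy in electronic energy between the minima at the two ends of the path at ωB97M-V/def2-TZVP//B3LYP-D3(BJ)/def2-SVP in the gas phase: the oxazol-2-yl member, -77.8 kcal/mol, and the difluoromethyl member, -76.8 kcal/mol, about the same; the 2-furyl member, -75.6 kcal/mol, and the cyanomethyl member, -75.5 kcal/mol, and the 3-furyl member, -75.0 kcal/mol, about the same.

The next place to look is the transition state itself, and for this by bond order is meant the Wiberg bond order in the IAO basis, at B3LYP-D3(BJ)/def2-SVP. The transition state is early in all five members. How far have the forming bonds come in each of the two drawn groups? For the groups joined through a saturated carbon, on average the two forming bonds stand at 22% of their change in bond order at the transition state of the cyanomethyl member, and on average the two forming bonds stand at 20% of their change in bond order at the transition state of the difluoromethyl member. For the ring groups, on average the two forming bonds stand at 18% of their change in bond order at the transition state of the 2-furyl member, on average the two forming bonds stand at 20% of their change in bond order at the transition state of the oxazol-2-yl member, and on average the two forming bonds stand at 18% of their change in bond order at the transition state of the 3-furyl member.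

How long is C8-C3 at the transition state in each member? In rising order of the length of C8-C3 at the transition state: the cyanomethyl member, 2.57 Å, and the difluoromethyl member, 2.58 Å, about the same; the oxazol-2-yl member, 2.78 Å; the 3-furyl member, 2.83 Å, and the 2-furyl member, 2.84 Å, about the same.

And the new bond at the other end of the alkyne, the one to the carbon with the methyl group? In rising order of the length of C5-C9 at the transition state: the oxazol-2-yl member, 2.24 Å; the 2-furyl member, 2.28 Å, and the 3-furyl member, 2.29 Å, and the cyanomethyl member, 2.31 Å, about the same; the difluoromethyl member, 2.35 Å.

How evenly do the two new bonds change in each member? In rising order of the synchronicity at the transition state: the 2-furyl member, 0.54, and the oxazol-2-yl member, 0.54, and the 3-furyl member, 0.56, about the same; the difluoromethyl member, 0.79, and the cyanomethyl member, 0.80, about the same.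

In the 2-furyl and oxazol-2-yl members, which of the two new bonds has come further? At the transition state of the 2-furyl member, C8-C3 is less advanced than C5-C9, and at the transition state of the oxazol-2-yl member, C5-C9 is further along than C8-C3.

The same question remains for the third ring group. C5-C9 is further along than C8-C3 at the transition state of the 3-furyl member.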